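How close can someone get to the barrier and the transition state of this step from the structures alone?

Let us take it slowly, beginning with what the forecaster had in hand. It saw the structures, the bonds that change, the level, the medium and what was asked; it saw no number of the calculation. Here is the step: `C/[CH:7]=[CH:6]/COC/[CH:5]=[CH:2]/[C:9](F)=[CH2:3]>>C[C@@H:7]1[CH2:3][C:9](F)=[CH:2][C@H:5]2COC[C@H:6]21`. The step drawn here, read from left to right, is an intramolecular Diels-Alder reaction.

Read the drawing from the fluorinated end. C3 is a terminal methylene carbon, double-bonded to C9, which bears the fluorine. C9 is joined to C2, and C2 is double-bonded to C5, so the four carbons C3, C9, C2 and C5 make up the diene. From C5 a chain of methylene, oxygen and methylene runs to C6. C6 is double-bonded to C7, and C7 carries a methyl group. Two bonds form, C3-C7 and C5-C6. C9-C2 rises to a double bond, while C3-C9, C2-C5 and C7-C6 drop to single bonds. The product holds a six-membered ring of carbons fused to a five-membered ring that contains the oxygen.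

From this the forecaster reasoned toward a barrier. It judged both partners to be electronically fairly neutral. It expected a barrier near that of a plain hydrocarbon pair of this class. The tether should lower that somewhat, since it would fix the reacting ends close together.

For the lengths, the forecaster reasoned that the tether would hold C5-C6 in place. That bond should be the shorter of the two. C3-C7 was expected to be longer, since the methyl group on C7 would stand in its way and that end would be free to lag. The forecaster concluded that the transition state would be central.

Now to the calculation. What follows is free energy (harmonic, 1 atm) at ωB97M-V/def2-TZVP on geometries from B3LYP-D3(BJ)/def2-SVP in the gas phase, with each barrier counted from the minimum at the reactant end of the path, wherever nothing else is named. For this step it yields a barrier of 30.0 kcal/mol in free energy (harmonic, 1 atm) above the minimum at the reactant end of the path at ωB97M-V/def2-TZVP//B3LYP-D3(BJ)/def2-SVP in the gas phase. The blind forecast of 27.0 kcal/mol for the barrier in free energy (harmonic, 1 atm) above the minimum at the reactant end of the path at ωB97M-V/def2-TZVP//B3LYP-D3(BJ)/def2-SVP in the gas phase came out 3.0 kcal/mol too low. The balance of the whole step stands at a -34.8 kcal/mol reaction energy in free energy (harmonic, 1 atm) between the minima at the two ends of the path at ωB97M-V/def2-TZVP//B3LYP-D3(BJ)/def2-SVP in the gas phase.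

The saddle point has a single imaginary frequency of 486i cm-1. C3-C7 makes up 59% of the stretching of the two forming bonds in the imaginary mode, and C5-C6 makes up 41% of the stretching of the two forming bonds in the imaginary mode.

Look next at the geometry of that saddle point, where the optimised structure has C3-C7 measuring 2.25 Å at the transition state. The forecast of 2.45 Å for C3-C7 came out 0.20 Å too long. On the side of the tether, the same structure has C5-C6 measuring 2.26 Å. The forecast of 2.15 Å for C5-C6 came out 0.11 Å too short, which counts as a hit. In the finished ring system the two bonds settle at C3-C7 measuring 1.53 Å at the product end of the path and C5-C6 measuring 1.55 Å.

Lengths are one measure, bond orders another. The bond orders are of Wiberg's kind, in the IAO basis and the charges are IAO charges, at B3LYP-D3(BJ)/def2-SVP. The forming bonds appear as C3-C7 with a bond order of 0.36 at the transition state and C5-C6 with a bond order of 0.33. Within the diene the calculation shows C9-C2 with a bond order of 1.34, C3-C9 with a bond order of 1.47 and C2-C5 with a bond order of 1.49. The other partner shows C7-C6 with a bond order of 1.49.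

Put as progress, C3-C7 stands at 36% of its change in bond order, and C5-C6 stands at 33% of its change in bond order. C3-C7 and C5-C6 are about equally far along at the transition state, with a synchronicity of 0.96 at the transition state. Along the path the bonds change in one stage, and the two forming bonds have made 35% of their change in bond order on average at the transition state. The blind forecast that the transition state would be central does not hold: the transition state is early.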